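`FC(F)(F)[CH2:9]\[CH:3]=[CH:2]/[CH:7]=[CH:6]\[CH:4]=[CH:1]\Cl`

Which bonds have to be made and broken here? Look at H9-C1 and H9-C9 in this reaction: `FC(F)(F)[CH2:9]\[CH:3]=[CH:2]/[CH:7]=[CH:6]\[CH:4]=[CH:1]\Cl>>FC(F)(F)/[CH:9]=[CH:3]/[CH:2]=[CH:7]\[CH:6]=[CH:4]/[CH2:1]Cl`. The step drawn here, read from left to right, is a [1,7]-sigmatropic hydrogen shift.

What do you have on the left? You have an open chain of seven carbons, and you can read it from the end that carries the trifluoromethyl group. That group is attached to C9, a methylene carbon with two hydrogens, and one of those two is H9. A single bond joins C9 to C3. The bonds C3-C2, C7-C6 and C4-C1 are the three double bonds of the chain, and the single bonds C2-C7 and C6-C4 stand between them. C1 is the end of the chain, and it bears one hydrogen and a chlorine atom.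

Now, what changes? Take the bonds to hydrogen: H9-C9 breaks and H9-C1 forms. You will notice that C9 and C1 are the two ends of the chain. And the bonds between those ends? Each of the six changes its order. C9-C3 rises to a double bond, C2-C7 rises to a double bond, and C6-C4 rises to a double bond. C3-C2 drops to a single bond, C7-C6 drops to a single bond, and C4-C1 drops to a single bond.

What else sits at the reacting atoms? The trifluoromethyl group stays on C9 and the chlorine atom stays on C1. C3, C2, C7, C6 and C4 each bear one hydrogen on both sides of the arrow.

What is new on the right, in `FC(F)(F)/[CH:9]=[CH:3]/[CH:2]=[CH:7]\[CH:6]=[CH:4]/[CH2:1]Cl`? C9 now bears one hydrogen beside the trifluoromethyl group and has a double bond to C3, while C1 bears two hydrogens, the former H9 among them, and its chlorine atom, as a chloromethyl group at the end of the chain.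

Both barriers count from the reactant at its lowest located minimum, at B3LYP-D3(BJ)/def2-SVP in the gas phase, with geometries and harmonic frequencies of that level; in this class one molecule passes through the saddle point. Zero-point energy is what a molecule's vibrations keep at absolute zero; a barrier takes in its change from starting point to saddle point. A correction of -2.8 kcal/mol leads from 23.9 kcal/mol in electronic energy to 21.1 kcal/mol with zero-point energy. In the 333 reactions counted for this class the median correction is -2.6 kcal/mol, four in five from -3.0 kcal/mol to -2.2 kcal/mol. For a further reaction of the class: its electronic barrier less 2.6 kcal/mol, margin 0.4 kcal/mol: enough in at least four of five counted reactions. Here: 23.9 kcal/mol less 2.6 kcal/mol leaves 21.3 kcal/mol, against 21.1 kcal/mol computed: 0.2 kcal/mol apart, inside the margin.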